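I start from the drawn reaction of the 4-methoxyphenyl member: `COc1ccc([C:8]2=[CH:11][C@@:1]3(F)[C:5](=O)[O:10][C@@H:7]2[CH:9]=[CH:2]3)cc1>>O=[C:5]=[O:10].COc1ccc(-[c:8]2[cH:7][cH:9][cH:2][c:1](F)[cH:11]2)cc1`. Two bonds have to break, C1-C5 and C7-O10. Both are single bonds as drawn. The pair C5 and O10 leaves as carbon dioxide, `O=[C:5]=[O:10]`, and O10-C5 gains double-bond character. What stays behind is `COc1ccc(-c2cccc(F)c2)cc1`.

Now I read the reactant atom by atom: `COc1ccc([C:8]2=[CH:11][C@@:1]3(F)[C:5](=O)[O:10][C@@H:7]2[CH:9]=[CH:2]3)cc1`. The drawn molecule is a six-membered carbon ring spanned by a two-atom ester bridge. C1 carries fluorine and is bonded to C5, the carbonyl carbon of the bridge. C7 carries a hydrogen and is bonded to O10, the other bridge atom. So the two bonds that break sit at the two ends of the bridge. The ring has two double bonds as drawn, one between C8 and C11, one between C2 and C9. Once the bridge is gone, the ring is a benzene ring. Fluorine stays on C1 and the hydrogen stays on C7.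

What differs? Only the group on C8, and that group stays on C8 in the product. C8 is bonded directly to C7, so the group stands next to the carbon that loses O10. C11 lies between C8 and C1, so the group is two bonds away from the carbon that loses C5. The other four reactants are the trimethylsilyl member `C[Si](C)(C)C1=C[C@]2(F)C=C[C@H]1OC2=O`, the cyclopropyl member `O=C1O[C@@H]2C=C[C@@]1(F)C=C2C1CC1`, the 2-thienyl member `O=C1O[C@H]2C=C[C@]1(F)C=C2c1cccs1` and the 2-furyl member `O=C1O[C@@H]2C=C[C@@]1(F)C=C2c1ccco1`.

I sort them by the atom bonded to C8. In the trimethylsilyl member that atom is silicon. In the other four it is carbon. The cyclopropyl group is a saturated three-membered ring. The remaining three groups are unsaturated rings joined through a ring carbon. The 4-methoxyphenyl ring is six-membered. The 2-thienyl and 2-furyl rings are five-membered, with sulfur and oxygen respectively beside the point of attachment. That settles the drawn part.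

Three questions are open. How high is the barrier, and how much does it move from group to group? Does the reaction energy differ along with it? How far has each breaking bond come at the saddle point?

I take the barriers now. The level is ωB97M-V/def2-TZVP//B3LYP-D3(BJ)/def2-SVP in the gas phase and the energies are given in electronic energy, unless something else is named; a barrier is counted from the reactant at its lowest located minimum. Taking the first two groups, the barrier in electronic energy above the reactant at its lowest located minimum at ωB97M-V/def2-TZVP//B3LYP-D3(BJ)/def2-SVP in the gas phase for the 4-methoxyphenyl member, 19.2 kcal/mol, and that for the trimethylsilyl member, 18.8 kcal/mol, are about the same. Moving to the next two, the barrier in electronic energy above the reactant at its lowest located minimum at ωB97M-V/def2-TZVP//B3LYP-D3(BJ)/def2-SVP in the gas phase for the cyclopropyl member, 19.3 kcal/mol, and that for the 2-thienyl member, 19.6 kcal/mol, are about the same. One reactant remains, and the calculation gives it a 20.0 kcal/mol barrier in electronic energy above the reactant at its lowest located minimum at ωB97M-V/def2-TZVP//B3LYP-D3(BJ)/def2-SVP in the gas phase for the 2-furyl member. Over the five I note a range of 1.2 kcal/mol between the lowest and the highest value of the barrier in electronic energy above the reactant at its lowest located minimum at ωB97M-V/def2-TZVP//B3LYP-D3(BJ)/def2-SVP in the gas phase in the series.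

Next question: does the reaction energy differ from group to group? The calculation ranks them in rising order of the reaction energy in electronic energy between the separate, relaxed molecules of the two sides at ωB97M-V/def2-TZVP//B3LYP-D3(BJ)/def2-SVP in the gas phase: the 2-furyl member, -46.9 kcal/mol, and the 2-thienyl member, -46.8 kcal/mol, and the 4-methoxyphenyl member, -46.8 kcal/mol, and the cyclopropyl member, -46.7 kcal/mol, about the same; the trimethylsilyl member, -44.6 kcal/mol.

Now I look at the saddle point itself and at the two bonds that break. Charges are IAO charges and bond orders are Wiberg bond orders in the IAO basis, at B3LYP-D3(BJ)/def2-SVP. The transition state is early in all five members. I write down the distances group by group. I begin with C1-C5 at 1.77 Å and C7-O10 at 1.90 Å at the transition state of the 4-methoxyphenyl member, and beside it I place C1-C5 at 1.78 Å and C7-O10 at 1.90 Å at the transition state of the trimethylsilyl member. The next pair is C1-C5 at 1.77 Å and C7-O10 at 1.90 Å at the transition state of the cyclopropyl member and C1-C5 at 1.78 Å and C7-O10 at 1.89 Å at the transition state of the 2-thienyl member. Then comes C1-C5 at 1.79 Å and C7-O10 at 1.89 Å at the transition state of the 2-furyl member.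

Which of the two breaking bonds has come further? At the transition state of the 4-methoxyphenyl member, C7-O10 is further along than C1-C5, and C7-O10 is further along than C1-C5 at the transition state of the trimethylsilyl member. At the transition state of the cyclopropyl member, C7-O10 is further along than C1-C5, and at the transition state of the 2-thienyl member, C7-O10 is further along than C1-C5.

One atom is still open: what charge does the oxygen leaving C7 carry in each member? I find a charge of -0.39 e on O10 at the transition state of the 4-methoxyphenyl member, a charge of -0.39 e on O10 at the transition state of the trimethylsilyl member and a charge of -0.39 e on O10 at the transition state of the cyclopropyl member. Then come a charge of -0.38 e on O10 at the transition state of the 2-thienyl member and a charge of -0.38 e on O10 at the transition state of the 2-furyl member.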